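The acetoxymethyl member: `CS[C:7](=[S:4])[O:5][C:8](C)(CCOC(C)=O)[CH3:1]>>CS[C:7]([SH:4])=[O:5].CC(=O)OCC[C:8](C)=[CH2:1]`. The 1,3-dioxolan-2-yl member: `CS[C:7](=[S:4])[O:5][C:8](C)(CC1OCCO1)[CH3:1]>>CS[C:7]([SH:4])=[O:5].C[C:8](CC1OCCO1)=[CH2:1]`. The two reactions shown share their class: either one, taken from left to right as drawn, is a Chugaev elimination.

One group is swapped between the two: the acetoxymethyl member carries an acetoxymethyl group where the 1,3-dioxolan-2-yl member carries a 1,3-dioxolan-2-yl group, a five-membered ring with two oxygens, bonded through the carbon between them. Left-hand side, each member: one molecule, a xanthate ester. C7 bears a methylthio group, a double bond to S4 and a single bond to O5. O5 is bonded to the tertiary carbon C8, which also holds the methyl carbon C1, a second methyl group and the chain ending in the swapped group. H1 is one of the hydrogens on C1. Right-hand side, each member: two molecules, a dithiocarbonate holding C7, O5, S4 and H1, identical for the two members, and an alkene holding C8, C1 and the swapped group. The new bond is H1-S4. H1-C1 and C8-O5 are lost. C1-C8 and O5-C7 each rise to a double bond, and C7-S4 drops to a single bond. The swapped group stands further off on each side: one methylene lies between it and C8.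

A reaction energy is, for both members, the difference between the separate, relaxed molecules of the two sides, left-hand side subtracted from right-hand side; the structures of reactants and products were optimised once, in the gas phase, and both media use them; two reaction energies within 1.0 kcal/mol of each other are too close to call; otherwise the more negative one is named as the lower; the level B3LYP-D3(BJ)/def2-SVP and electronic energy are common to the four reaction energies. In the gas phase the acetoxymethyl member shows a reaction energy of 16.2 kcal/mol, the 1,3-dioxolan-2-yl member one of 14.7 kcal/mol; the 1,3-dioxolan-2-yl member's reaction energy is the lower of the two, by 1.5 kcal/mol. The reaction energies in a conductor-like polarizable continuum model of acetonitrile are 15.3 kcal/mol (the acetoxymethyl member) and 13.0 kcal/mol (the 1,3-dioxolan-2-yl member); the two differ by 2.3 kcal/mol, with the 1,3-dioxolan-2-yl member the lower. The difference, the 1,3-dioxolan-2-yl member's reaction energy less the acetoxymethyl member's, is what a formal exchange would cost or give: the 1,3-dioxolan-2-yl member's reaction forwards together with the acetoxymethyl member's backwards. Putting the conductor-like model of acetonitrile in place of the gas phase shifts the acetoxymethyl member's reaction energy by -0.9 kcal/mol and the 1,3-dioxolan-2-yl member's by -1.7 kcal/mol; the difference between the two changes by 0.8 kcal/mol, from -1.5 kcal/mol to -2.3 kcal/mol. For this class the count runs over 124 pairs, which draw on 141 reactions: this change of medium shifts a reaction energy by 1.2 kcal/mol and the difference within a pair by 0.6 kcal/mol, median sizes; in eight pairs out of ten the difference changes by at most 1.2 kcal/mol; a lower member can be named in the gas phase in 96 pairs: in the conductor-like model of acetonitrile the same member is lower in 84, the other in none, and the call is too close in 12; the pairs counted for the class include this pair. On a further pair from this class, carry the difference in the gas phase over unchanged; eight times out of ten the difference in the conductor-like model of acetonitrile lies within 1.2 kcal/mol of that; in 84 of the 96 ranked pairs the lower member stays the same; one reaction energy alone shifts by 1.2 kcal/mol in the median, at least double the 0.6 kcal/mol of a difference; the accuracy of the continuum model is not what these counts test. In this pair the difference changes by 0.8 kcal/mol, within the rule's 1.2 kcal/mol; in the gas phase as in the conductor-like model of acetonitrile, the lower reaction energy belongs to the 1,3-dioxolan-2-yl member.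

How often such an estimate holds was counted on some computed cases of the class; for further cases it may hold less often.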